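You asked which bonds change, and the step itself tells you: `[CuH:5]<-1(<-[CH:1](=[CH2:4]1)CSC(n1cnc2ccccc12)=S)<-[C:3]1N(C=CN1c1c(C)cccc1C)c1c(C)cccc1C>>[Cu:5]([C@@H:1](CSC(=S)n1c2c(nc1)cccc2)[CH3:4])<-[C:3]1N(c2c(cccc2C)C)C=CN1c1c(C)cccc1C`. In the drawing C4-H5 forms while Cu5-H5 and Cu5-C4 break. In kind, the step is an insertion of an alkene into a copper-hydrogen bond that leaves copper on the inner carbon. Before going further, learn to read the picture. An arrow shows a ligand atom that lends electrons to the metal, and arrows from neighbouring carbons stand together for one side-on hold. Now look at what sits on the metal. In the starting complex Cu5 bears a dixylyl imidazolylidene carbene. Its carbene carbon is C3, and the drawing keeps C3 on Cu5 from start to end. Cu5 also holds H5 directly, and it holds the alkene carbons C1 and C4 as one side-on unit. C4 is the terminal carbon of that alkene, while C1 carries a side chain with sulfur atoms that ends in a fused aromatic ring system. No bond of that chain changes in the drawing.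

Some questions stay open in the picture. Which way round does the alkene take up the hydrogen? The direction of addition was set by the drawing and not found by the calculation, and the direction with Cu5 on C4 is not part of this account. Could another part of the molecule have reacted instead? No other reactive group of the molecule was examined. Which spin state applies? The complex was computed as a singlet at all three points. The energies and geometries rest on OrbMol v2, a neural network potential; OrbMol v2 approximates ωB97M-V/def2-TZVPD, and a small network trained at that level on similar steps corrected both geometries and energies.

Follow the hydrogen first. Cu5-H5 passes from 1.57 Å at the start to 1.60 Å at the transition state. At the saddle point C4-H5 is 1.59 Å, at the end 1.09 Å. Turn next to the carbon frame. At the start C1-C4 is 1.38 Å, at the transition state 1.45 Å, at the end 1.53 Å. Cu5-C4 passes from 2.02 Å through 2.01 Å in the transition structure to 3.01 Å. In the final drawing Cu5 sits on C1 alone among the former alkene carbons, and C4 has become a methyl carbon carrying the former H5. Now take the metal's other contacts. At the end Cu5-C1 stands at 1.95 Å. At the transition state Cu5-C3 is 1.90 Å, at the end 1.92 Å.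

Last come the energies. The zero is the starting form, in gas-phase electronic energy. The path runs through a saddle point 14.1 kcal/mol above the start. The barrier is that of one starting conformer. The step ends 20.3 kcal/mol below its start. Add this when you quote those figures: zero-point energy is left out of the electronic energies, while a hydrogen moves in this step.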